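`C=CC[N+:9](=[CH2:7])[O-:3].Fc1ccc([C:2]#[CH:1])cc1`

Five atoms, one ring: that is where I begin. C7, N9 and O3 come from one molecule, C1 and C2 from the other, and at the transition state these five reacting atoms form a ring. I write the allyl case out in full: `C=CC[N+:9](=[CH2:7])[O-:3].Fc1ccc([C:2]#[CH:1])cc1>>C=CC[N:9]1[CH2:7][C:2](c2ccc(F)cc2)=[CH:1][O:3]1`. I read it atom by atom. C7 is the methylene end, doubly bonded to N9. N9 carries a formal positive charge, O3 a formal negative charge. The partner is `[CH:1]#[C:2]c1ccc(F)cc1`, the same molecule in all four members. C1 is its terminal carbon, with one hydrogen. C2 is the carbon that bears the fluorinated benzene ring.

Now the bonds. Two bonds form: C7-C2 and O3-C1. C7-N9 drops to a single bond. C2-C1 is drawn triple in the partner and double in the product. O3 and N9 stay joined as drawn. The drawn product is `C=CC[N:9]1[CH2:7][C:2](c2ccc(F)cc2)=[CH:1][O:3]1`, a five-membered ring holding O3, N9, C7, C2 and C1. Both formal charges are gone from it.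

What differs from member to member? Only the group on N9. N9 itself forms neither new bond, and the group stays outside the ring. In the product it hangs on N9, between C7 and O3. The allyl case starts from `C=CC[N+](=C)[O-]`. The others start from `C=[N+]([O-])c1ccccc1` with phenyl, `C=[N+]([O-])C1CC1` with cyclopropyl and `C=[N+]([O-])CC(=O)OC` with (methoxycarbonyl)methyl.

I sort them by the atom bound to N9. In phenyl and cyclopropyl that atom is a ring carbon: a six-membered ring in phenyl, a three-membered ring in cyclopropyl. In allyl and (methoxycarbonyl)methyl it is a methylene carbon. The next atom along is then a carbon of a carbon-carbon double bond in allyl and the carbonyl carbon of the ester group in (methoxycarbonyl)methyl. I now have two pairs as drawn: a ring directly on N9, or a methylene spacer between N9 and a double bond.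

My questions are plain. Does the group on N9 move the barrier? How far apart are the reacting ends at the saddle point? How evenly do the new bonds grow? Does the energy of the whole reaction change from member to member? I take them one at a time.

I need energies now. Unless something else is named, an energy here is an electronic energy at ωB97M-V/def2-TZVP on geometries from B3LYP-D3(BJ)/def2-SVP in the gas phase and a barrier is counted from the separated molecules. I start with allyl and phenyl. In the calculation, the barrier in electronic energy above the separated molecules at ωB97M-V/def2-TZVP//B3LYP-D3(BJ)/def2-SVP in the gas phase for the allyl member, 12.9 kcal/mol, is higher than that for the phenyl member, 11.1 kcal/mol. Cyclopropyl and (methoxycarbonyl)methyl are my second comparison, and here the barrier in electronic energy above the separated molecules at ωB97M-V/def2-TZVP//B3LYP-D3(BJ)/def2-SVP in the gas phase for the cyclopropyl member, 15.1 kcal/mol, is higher than that for the (methoxycarbonyl)methyl member, 11.9 kcal/mol. Across all four the calculation finds a range of 4.0 kcal/mol between the lowest and the highest value of the barrier in electronic energy above the separated molecules at ωB97M-V/def2-TZVP//B3LYP-D3(BJ)/def2-SVP in the gas phase in the series.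

Next, the saddle points. Two distances describe each one, C7-C2 and O3-C1. In the optimised structures I find 2.24 Å for C7-C2 and 2.06 Å for O3-C1 at the transition state of the allyl member, and 2.25 Å for C7-C2 and 2.08 Å for O3-C1 at the transition state of the phenyl member. The other two have 2.21 Å for C7-C2 and 2.04 Å for O3-C1 at the transition state of the cyclopropyl member, and 2.26 Å for C7-C2 and 2.07 Å for O3-C1 at the transition state of the (methoxycarbonyl)methyl member.

I turn from distances to bonding. The bond orders are of Wiberg's kind, in the IAO basis, at B3LYP-D3(BJ)/def2-SVP. How far have the two new bonds come? The two forming bonds have made 31% of their change in bond order on average at the transition state of the allyl member, and the two forming bonds have made 30% of their change in bond order on average at the transition state of the phenyl member. For the remaining pair, the two forming bonds have made 32% of their change in bond order on average at the transition state of the cyclopropyl member, and the two forming bonds have made 31% of their change in bond order on average at the transition state of the (methoxycarbonyl)methyl member. Where does that place the saddle point on the path? The transition state is early in all four members.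

How evenly is that progress shared between the two new bonds? The calculation has a synchronicity of 0.99 at the transition state of the allyl member and a synchronicity of 0.99 at the transition state of the phenyl member. Beside them stand a synchronicity of 0.97 at the transition state of the cyclopropyl member and a synchronicity of 0.99 at the transition state of the (methoxycarbonyl)methyl member. I look at one member by itself, the cyclopropyl case. At the transition state of the cyclopropyl member, C7-C2 and O3-C1 are about equally far along.

That leaves the two ends of the reaction. The drawn change is the same in all four: the same two bonds form, the same five-membered ring closes, and only the group outside it differs. Now the reaction energies. In rising order of the reaction energy in electronic energy between the separate, relaxed molecules of the two sides at ωB97M-V/def2-TZVP//B3LYP-D3(BJ)/def2-SVP in the gas phase: the (methoxycarbonyl)methyl member, -53.1 kcal/mol, and the phenyl member, -52.5 kcal/mol, about the same; the allyl member, -50.5 kcal/mol, and the cyclopropyl member, -50.3 kcal/mol, about the same.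

Does the reaction energy go along with the barrier here?

Among the four members, in every pair that differs in both, the lower barrier in electronic energy above the separated molecules at ωB97M-V/def2-TZVP//B3LYP-D3(BJ)/def2-SVP in the gas phase goes with the lower reaction energy between the separate, relaxed molecules of the two sides; in one further pair the barrier differs though the reaction energy does not.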